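Bonds to make and break in `Clc1ccccc1[C:6]([CH:1]=[C:5]=[O:3])=[O:4].CO[C:2]#[CH:9]>>CO[c:2]1[o:4][c:6](-c2ccccc2Cl)[cH:1][c:5](=[O:3])[cH:9]1`, by label: O4-C2 and C5-C9 form, and no bond breaks outright. The step drawn here, read from left to right, is a [4+2] cycloaddition of an alpha-oxoketene with an alkyne to a 4H-pyran-4-one. The ketene-bearing molecule is `[O:3]=[C:5]=[CH:1][C:6](=[O:4])c1ccccc1Cl`. Its ketone carbon C6, double-bonded to O4, carries the aryl group on one side and C1 on the other; C1 bears one hydrogen and is double-bonded to C5, and C5 is double-bonded to O3. The aryl group is a phenyl ring with chlorine on the ring carbon next to the one attached to C6. The other molecule is `[CH:9]#[C:2]OC`, a terminal alkyne: C2 carries a methoxy group through that group's oxygen, C9 carries one hydrogen, and C2-C9 is a triple bond. The ketone oxygen O4 bonds to C2, the alkyne carbon with the methoxy group, and the ketene carbon C5 bonds to the terminal alkyne carbon C9. That closes a six-membered ring, `CO[c:2]1[cH:9][c:5](=[O:3])[cH:1][c:6](-c2ccccc2Cl)[o:4]1`, in which O4 is the ring oxygen and C5 with O3 is the ring carbonyl. O4-C6 drops to a single bond. C6-C1 rises to a double bond. C1-C5 drops to a single bond. C2-C9 drops from a triple to a double bond. One level serves throughout, B3LYP-D3(BJ)/def2-SVP, and the energies are electronic; nothing was optimised in a solvent model: the gas-phase geometries are kept, and the energy in such a model is computed on them as they are; the zero of every barrier is the separated molecules. This step has a barrier of 2.8 kcal/mol in the gas phase and one of 5.1 kcal/mol in a conductor-like polarizable continuum model of acetonitrile; that makes a shift of +2.3 kcal/mol. In the class as counted, 277 steps, eight of ten shifts lie from +1.4 kcal/mol to +3.3 kcal/mol, around a median of +2.6 kcal/mol; this step belongs to those counted and lies within that span. If a further step of this class is in question, the class's rule gives that step's barrier in the conductor-like model of acetonitrile as the one in the gas phase plus 2.6 kcal/mol, the margin being 1.2 kcal/mol, the farthest that the span runs from its median; the margin takes up the spread of the shift: how near a continuum model comes to a real solvent is another matter. Carried out on this step, the rule gives 2.8 kcal/mol plus 2.6 kcal/mol, that is 5.4 kcal/mol; the barrier computed in the conductor-like model of acetonitrile is 5.1 kcal/mol, a distance of 0.3 kcal/mol, inside the margin; with nothing added the gap would be 2.3 kcal/mol.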